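Which bonds have to be made and broken in `C/[CH:8]=[C:5](/C)N.C[CH2:9][C:1](=O)O>>C[CH:8]([C:1](=O)O)[C:5](C)(N)[CH2:9]C`, and how high is the barrier of that step?

Start with the labels: C9-C5 and C1-C8 are the bonds to make, C9-C1 is the bond to break, and C5-C8 drops to a single bond. The steps of one class all share one pattern of changing bonds between the same elements; in this step two carbon-carbon bonds form, a carbon-carbon bond breaks and a carbon-carbon double bond becomes a single bond; the members are steps that start from two molecules, taken from a public data set and computed anew. In the steps of one class the same bonds change and the same ones share an atom; the members have at most 10 non-hydrogen atoms.

Now look at the two molecules as drawn. One is an enamine, a chain of four carbon atoms with its double bond in the middle, between C5 and C8. C5 carries a methyl group and the amino group. C8 carries a methyl group and one hydrogen. The other molecule is propanoic acid. Its carboxyl carbon is C1, which bears the doubly bonded oxygen and the hydroxyl group. C9 is the methylene carbon bonded to C1, and it carries a methyl group and two hydrogens.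

Breaking C9-C1 separates the acid into its ethyl group and its carboxyl group. C9, the attached end of the ethyl group, forms a new bond to C5, the carbon with the amino group. C1, the carbon of the carboxyl group, forms a new bond to C8, the carbon with the hydrogen. At the saddle point, the reacting atoms C9, C5, C8 and C1 form a ring of four atoms. In the product, an amino acid, C5 bears the ethyl group, a methyl group, the amino group and C8, while C8 bears the carboxyl group, a methyl group, one hydrogen and C5.

In this class two molecules meet at the saddle point; level, geometries and harmonic frequencies: B3LYP-D3(BJ)/def2-SVP; ideal gases, 298.15 K, 1 atm each; barriers count from the separated molecules. Zero-point energy, thermal enthalpy and entropy all change on the way up; the first two changes, and minus the temperature times the third, make the electronic barrier a free energy of activation. This step's barrier: 57.1 kcal/mol in electronic energy, 72.7 kcal/mol in free energy; the correction is +15.6 kcal/mol. By itself the entropy term is +15.9 kcal/mol: two molecules that moved freely are one unit at the saddle point, and that motion is now vibration. In the 186 steps counted for this class the median correction is +13.8 kcal/mol, four in five from +12.2 kcal/mol to +15.2 kcal/mol; this step's correction lies over that range. To estimate a further step of this class, add 13.8 kcal/mol to its electronic barrier and expect to be within 1.6 kcal/mol, as for at least four in five counted steps. 57.1 kcal/mol plus 13.8 kcal/mol makes 70.9 kcal/mol; computed: 72.7 kcal/mol; the gap, 1.8 kcal/mol, lies outside the margin.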